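Before any numbers, I read the drawing. One molecule, `[H]/[N:5]=[CH:4]\N`, is small: C4 carries an amino group and a double bond to N5, and N5 carries one hydrogen. The other, `C[CH2:2][N:6](N)[NH2:7]`, is a chain of three nitrogens with an ethyl group on the middle one. That middle nitrogen is N6, and N7 is one of the two amino groups hanging on it. C2 is the ethyl carbon joined to N6, and it holds H2 and a methyl group.

The step as drawn is `[H]/[N:5]=[CH:4]\N.C[CH2:2][N:6](N)[NH2:7]>>C/[CH:2]=[N:6]\N.N[CH:4]([NH2:5])[NH2:7]`. On the right, N7 has moved from N6 to C4, which now carries three nitrogens: N5, N7 and the amino group it started with. H2 has moved from C2 to N5. C2 keeps its methyl group, and N6 keeps its other amino group.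

So C4-N7 and N5-H2 are the new bonds, while H2-C2 and N7-N6 break. C4-N5 drops to a single bond and C2-N6 rises to a double bond. The atoms C2, N6, N7, C4, N5 and H2 make up a ring of six atoms at the transition state.

From the structures one would expect a cyclic transfer with the weak N7-N6 bond given up. The forecaster mistook C2, which is α to nitrogen, for an unactivated alkyl carbon, and reasoned that a hydrogen leaving it would be reluctant to go. The forecaster thought that N7 would be no especially good nucleophile toward C4. Assembling the ring around a moving hydrogen should cost energy too. On those counts the barrier should exceed that of a simple proton transfer.

For the sequence, the forecaster pictured the heavy atoms moving ahead of the hydrogen. The loosening of N7-N6 and the growth of the C4-N7 contact should build up electron density on N5. Only then would N5 draw H2 off C2, so N5-H2 should trail C4-N7. The forecaster expected two distinguishable stages around one transition state. That transition state should sit roughly midway overall.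

Now to the calculation. What follows is electronic energy at B3LYP-D3(BJ)/def2-SVP in the gas phase wherever nothing else is named, with each barrier counted from the complex of the two partners. Charges are IAO charges and bond orders are Wiberg bond orders in the IAO basis.

Look at N7 between C4 and N6, and at H2 between C2 and N5. 50% into the stretch of the path in which the bonds change, the electronic energy at B3LYP-D3(BJ)/def2-SVP in the gas phase stands at 58.9 kcal/mol above the complex of the two partners; C4-N7 is 1.81 Å long (bond order 0.45), N5-H2 is 1.75 Å long (0.13), H2-C2 is 1.12 Å long (0.79), N7-N6 is 1.82 Å long (0.71).

Where does the transition state lie? The transition state comes at 65% of the stretch of the path in which the bonds change. As for its place on the path, the blind forecast that the transition state would be central holds: judged by how far the bond changes have come, the transition state is central. At the transition state, C4-N7 is further along than N5-H2, and at the transition state, H2-C2 is less advanced than N7-N6.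

How high is that point? The climb there comes out as a 64.6 kcal/mol barrier in electronic energy above the complex of the two partners at B3LYP-D3(BJ)/def2-SVP in the gas phase. Right beside it stands a 72.0 kcal/mol barrier in electronic energy above the complex of the two partners at ωB97M-V/def2-TZVP//B3LYP-D3(BJ)/def2-SVP in the gas phase. On the height of the climb, the blind forecast of 38.0 kcal/mol for the barrier in electronic energy above the complex of the two partners at B3LYP-D3(BJ)/def2-SVP in the gas phase was 26.6 kcal/mol too low.

Do the bonds change together or one after the other? Take the two bonds at N7. C4-N7 reaches half of its change at 52% of the stretch of the path in which the bonds change, and N7-N6 reaches half of its change at 64% of that stretch. Then take the two bonds at H2. N5-H2 reaches half of its change at 79% of that stretch, and H2-C2 reaches half of its change at 78% of that stretch. Along the path H2-C2 and N5-H2 change together. Along the path H2-C2 lags behind C4-N7. Concerning the sequence of the two new bonds, the blind forecast that C4-N7 would change before N5-H2 along the path holds: along the path C4-N7 changes before N5-H2. The forecast that the path would run in two stages does not hold: the path runs in one stage.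

Next, look once more at the same four bonds, this time on the other side of the transition state. 98% into the stretch of the path in which the bonds change, the electronic energy at B3LYP-D3(BJ)/def2-SVP in the gas phase stands at 25.4 kcal/mol above the complex of the two partners; C4-N7 is 1.49 Å long (bond order 0.95), N5-H2 is 1.03 Å long (0.84), H2-C2 is 1.81 Å long (0.08), N7-N6 is 2.18 Å long (0.08). The point at 98% of that stretch is not the path's end: its energy stands 41.3 kcal/mol above the minimum at the product end of the path. The calculation gives a -15.9 kcal/mol reaction energy in electronic energy between the minima at the two ends of the path at B3LYP-D3(BJ)/def2-SVP in the gas phase.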